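`c1cccnc1C[N:1]1C[C@H](C(=O)O)[C@H](O)CC1.C[CH2:3][Br:8]`

What does it cost to swap Br8 for N1 on C3?

The step as drawn: `c1cccnc1C[N:1]1C[C@H](C(=O)O)[C@H](O)CC1.C[CH2:3][Br:8]>>C[CH2:3][N@@+:1]1(Cc2ccccn2)CC[C@@H](O)[C@@H](C(=O)O)C1.[Br-:8]`. The change drawn is a halide displacement at carbon by a tertiary amine.

Reading the left side. The substrate is a six-membered ring with one nitrogen in it. That nitrogen is N1, and it carries three carbons: two ring carbons and a methylene that links it to a pyridine ring. Two neighbouring ring carbons carry a carboxylic acid group and a hydroxyl group, and neither of these carbons is bonded to N1. In the bromoethane, C3 carries a methyl group, two hydrogens and Br8.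

Reading the right side. N1 now carries four carbons and a formal positive charge, and Br8 is a bromide anion. So the two neutral partners on the left become a cation and an anion on the right. Only two bonds change: N1-C3 forms and C3-Br8 breaks. The acid group, the hydroxyl group and the pyridine ring keep their bonds as drawn.

Open points: how long are N1-C3 and C3-Br8 in the transition state, how straight is the line through the three reacting atoms, and which partner gives electrons?

Lengths: the bromoethane has a C3-Br8 length of 1.96 Å at the reactant end. Next to that, the saddle point shows lengths of 1.99 Å for N1-C3 and 2.54 Å for C3-Br8 in the transition structure. The product has N1-C3 at 1.52 Å in the path's last minimum.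

Bond orders next: GFN2-xTB yielded both the charges and the Wiberg bond orders. How far has each bond changed at the saddle point? The computation finds N1-C3 with a bond order of 0.36 at the transition state, beside C3-Br8 with a bond order of 0.52. As for the line of atoms, the optimised structure has an angle N1-C3-Br8 of 162° in the transition state.

Which way does charge go between the partners? The substrate has given up charge at the saddle point, and the bromoethane has taken up charge at the transition state.

Now the cost asked about at the top. Both geometries and energies are those of OrbMol v2, a neural network potential. For the energy, gas-phase free energy (Grimme's treatment of low modes, 298 K, 1 atm) is meant, counted from the complex of both partners, unless noted. The swap comes out with a barrier of 33.0 kcal/mol. The path was traced from a single starting conformer. The potential approximates ωB97M-V in def2-TZVPD.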